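How high is the climb from left to right in `C[C:7](/[CH:3]=[CH:9]/F)=[N+:5]=[N-:6]>>C[C:7]1=[CH:3][C@@H:9](F)[N:6]=[N:5]1`? The step drawn here, read from left to right, is a 1,5-electrocyclisation of a vinyldiazo compound to a 3H-pyrazole.

Read the drawing atom by atom. C7 carries the methyl group, the diazo unit N5 and N6, and the vinyl arm C3 and C9. The fluorine sits on C9, which also carries one hydrogen. On the right, C7, C3, C9, N6 and N5 make up a five-membered ring, and C9 ends up as a stereocentre. One new bond has to form, C9-N6, and nothing is drawn as breaking outright. The rest is a reshuffling of the drawn bonds: C3-C7 rises to a double bond, C9-C3 drops to a single bond and C7-N5 drops to a single bond. N5-N6 is drawn double on both sides.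

That leaves plain questions. How close does N6 get to C9 at the top of the climb? Does the reshuffling along the chain run with the ring closure? Do the two atoms that meet change their charges on the way?

By bond order is meant the Wiberg bond order in the IAO basis, by charge the IAO charge, at B3LYP-D3(BJ)/def2-SVP. The optimised saddle point has a C9-N6 distance of 2.24 Å at the transition state. The product has a C9-N6 distance of 1.48 Å at the product end of the path. The new link carries a bond order of 0.39 for C9-N6 at the transition state; C9-N6 stands at 36% of its change in bond order. Along the chain there are a bond order of 1.44 for C3-C7 and a bond order of 1.39 for C9-C3. On the diazo side the calculation has a bond order of 1.20 for C7-N5 and a bond order of 2.12 for N5-N6.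

Now the two atoms that meet. They start from a charge of 0.12 e on C9 at the reactant end of the path and a charge of -0.14 e on N6. Next come a charge of 0.10 e on C9 at the transition state and a charge of -0.12 e on N6.

The transition state is early, and the path runs in one stage.

Now the price of getting there. Unless the sentence names something else, read every energy as electronic energy at ωB97M-V/def2-TZVP on geometries from B3LYP-D3(BJ)/def2-SVP in the gas phase and every barrier as measured from the reactant at its lowest located minimum. The calculation prices the climb at a barrier of 25.2 kcal/mol in electronic energy above the reactant at its lowest located minimum at ωB97M-V/def2-TZVP//B3LYP-D3(BJ)/def2-SVP in the gas phase. What does a solvent do to that number? The barrier, counted from the reactant at its lowest located minimum, moves by 0.8 kcal/mol on the way from the gas phase into the SMD (solvation model based on density) continuum model of acetonitrile, at B3LYP-D3(BJ)/def2-SVP, in electronic energy: the two values count as about the same. The step ends with a reaction energy that comes to -12.7 kcal/mol in electronic energy between the reactant and the product, each at its lowest located minimum at ωB97M-V/def2-TZVP//B3LYP-D3(BJ)/def2-SVP in the gas phase.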